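Question: for the step `C[C@@H:6]1[O:3][C:7](=O)[CH2:5][CH:2]=[C:4]1c1cccc(C#N)c1>>C/[CH:6]=[C:4](/c1cccc(C#N)c1)[CH:2]=[CH2:5].O=[C:7]=[O:3]`, how high is the barrier at each level of theory on hand, and what reaction energy goes with it?

Two bonds have to break, C5-C7 and C6-O3, and no new bond joins atoms that stand apart in the reactant. The reactant holds a six-membered ring of C6, O3, C7, C5, C2 and C4, with a methyl group on C6 and a cyanophenyl ring on C4. Breaking C5-C7 and C6-O3 takes O3 and C7 out of the ring as carbon dioxide. C5-C2 rises to a double bond, C4-C6 rises to a double bond, O3-C7 rises to a double bond, and C2-C4 drops to a single bond. What remains is the diene `C=C/C(=C\C)c1cccc(C#N)c1` beside `O=C=O`.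

As drawn, from left to right, this step is a retro-hetero-Diels-Alder loss of carbon dioxide from a 3,6-dihydro-2-pyranone to a diene.

The saddle point of this step and the minima on both sides were optimised at B3LYP-D3(BJ)/def2-SVP, and every other level here is a single point on those geometries. Two questions are open. How high is the saddle point above the reactant at the level of the geometries, and on which side of zero is the reaction energy? How far does the barrier shift when the basis set or the functional changes?

Unless something else is named, an energy here is an electronic energy at B3LYP-D3(BJ)/def2-SVP in the gas phase, and a barrier is counted from the reactant at its lowest located minimum. The step has a 44.5 kcal/mol barrier in electronic energy above the reactant at its lowest located minimum at B3LYP-D3(BJ)/def2-SVP in the gas phase. For the change from `C[C@@H]1OC(=O)CC=C1c1cccc(C#N)c1` to the two products, the calculation finds a reaction energy in electronic energy between the separate, relaxed molecules of the two sides at B3LYP-D3(BJ)/def2-SVP in the gas phase that comes to 4.6 kcal/mol.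

The basis set is the first thing to change, with the functional kept. The next single point gives the step a 43.7 kcal/mol barrier in electronic energy above the reactant at its lowest located minimum at B3LYP-D3(BJ)/6-31G(d)//B3LYP-D3(BJ)/def2-SVP in the gas phase. Beside that barrier stands a reaction energy in electronic energy between the separate, relaxed molecules of the two sides at B3LYP-D3(BJ)/6-31G(d)//B3LYP-D3(BJ)/def2-SVP in the gas phase that comes to 5.7 kcal/mol. Set against B3LYP-D3(BJ)/def2-SVP, B3LYP-D3(BJ)/6-31G(d)//B3LYP-D3(BJ)/def2-SVP moves the barrier, counted from the reactant at its lowest located minimum, by 0.8 kcal/mol, which counts as about the same, both in electronic energy in the gas phase.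

A third basis set stays with the same functional. On the same structures, the step now has a 41.6 kcal/mol barrier in electronic energy above the reactant at its lowest located minimum at B3LYP-D3(BJ)/def2-TZVP//B3LYP-D3(BJ)/def2-SVP in the gas phase. For the two sides, the calculation arrives at a reaction energy in electronic energy between the separate, relaxed molecules of the two sides at B3LYP-D3(BJ)/def2-TZVP//B3LYP-D3(BJ)/def2-SVP in the gas phase that comes to -1.7 kcal/mol. Set against B3LYP-D3(BJ)/def2-SVP, B3LYP-D3(BJ)/def2-TZVP//B3LYP-D3(BJ)/def2-SVP lowers the barrier, counted from the reactant at its lowest located minimum, by 2.9 kcal/mol, both in electronic energy in the gas phase.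

Then the functional changes, and the basis set is again that of the geometries. The step here has a 49.8 kcal/mol barrier in electronic energy above the reactant at its lowest located minimum at PBE0-D3(BJ)/def2-SVP//B3LYP-D3(BJ)/def2-SVP in the gas phase. With it goes a reaction energy in electronic energy between the separate, relaxed molecules of the two sides at PBE0-D3(BJ)/def2-SVP//B3LYP-D3(BJ)/def2-SVP in the gas phase that comes to 11.3 kcal/mol. Set against B3LYP-D3(BJ)/def2-SVP, PBE0-D3(BJ)/def2-SVP//B3LYP-D3(BJ)/def2-SVP raises the barrier, counted from the reactant at its lowest located minimum, by 5.3 kcal/mol, both in electronic energy in the gas phase. Outside that comparison, ωB97M-V/def2-TZVP, which benchmarks usually find more accurate, gives this step a barrier of 50.4 kcal/mol on the same geometries. ωB97M-V/def2-TZVP also gives this step a reaction energy of +4.4 kcal/mol, though there it is not clearly the better level. Whether the step is uphill or downhill therefore depends on the level.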